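What happens to the bonds when this alpha-oxoketene meets cyclobutanone, and how far does the barrier depend on the kind of calculation?

Let us begin with the groups on the reacting atoms in the reaction as drawn: `O=[N+]([O-])c1cccc([C:7]([CH:10]=[C:3]=[O:8])=[O:4])c1.C1C[C:9](=[O:2])C1>>O=[N+]([O-])c1cccc([C:7]2=[CH:10][C:3](=[O:8])[O:2][C:9]3(CCC3)[O:4]2)c1`. The step drawn here, read from left to right, is a [4+2] cycloaddition of an alpha-oxoketene with a carbonyl compound to a 1,3-dioxin-4-one.

In the ketene molecule, C7 is a ketone carbon. It carries O4 as its carbonyl oxygen, a phenyl ring with a nitro group meta to C7, and C10. C10 bears one hydrogen and links C7 to the ketene unit, in which C3 is doubly bonded to both C10 and O8. The atoms O4, C7, C10 and C3 form a chain of four, with O4 at one end and C3 at the other.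

Cyclobutanone brings two reacting atoms, its carbonyl carbon C9 and its oxygen O2. C9 is a member of a four-membered ring, and its two neighbours in that ring are methylene carbons.

Two bonds form. O4-C9 joins the ketone oxygen of the ketene molecule to the carbonyl carbon of cyclobutanone, and C3-O2 joins the ketene carbon to the oxygen of cyclobutanone. O4-C7, C9-O2 and C10-C3 each drop to a single bond, and C7-C10 rises to a double bond.

The product holds a new six-membered ring with two ring oxygens. C9 now bears both O2 and O4 and is the spiro atom shared with the four-membered ring. C7 bears O4 and the aryl ring, and C3 bears O2 and O8.

Counted from the complex of the two partners: electronic energies, gas phase, geometries from B3LYP-D3(BJ)/def2-SVP throughout. Counted from the separated molecules this step's barrier at B3LYP/def2-SVP is 4.0 kcal/mol: the two first bind to a complex 2.6 kcal/mol below them, and it is from that complex that the climb to the saddle point starts; so the barriers here count from it. The depth of the complex is no sharp number here: in a double-zeta basis close partners borrow each other's basis functions, and that lowers both the complex and the transition state by a few kcal/mol against the separated molecules. From B3LYP/def2-SVP to B3LYP-D3(BJ)/def2-SVP this step's barrier goes from 6.6 kcal/mol to 5.7 kcal/mol: by -0.9 kcal/mol. For that change the class's median is -0.7 kcal/mol over 248 steps computed alike; eight of ten lie between -1.7 kcal/mol and +1.4 kcal/mol; this step lies inside that span. What to allow for on a next step of this class computed alike: 2.1 kcal/mol around the barrier at B3LYP/def2-SVP with the class's median added, as in eight of ten or more of these steps. On this step itself 6.6 kcal/mol with the median added gives 5.9 kcal/mol, 0.2 kcal/mol from the 5.7 kcal/mol at B3LYP-D3(BJ)/def2-SVP: within that allowance; taken as it is, the barrier at B3LYP/def2-SVP misses that at B3LYP-D3(BJ)/def2-SVP by 0.9 kcal/mol; this step is one of the 248 steps counted.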